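In `O[CH:6]1[O:3]O[C:2]12C[O:4]2>>O[CH:6]1[O:4]C[C:2]12O[O:3]2`, C6 carries a hydroxyl group and one hydrogen, and its ring neighbour C2 carries a methylene group, which is bonded to O4. Two carbon-oxygen bonds form and two carbon-oxygen bonds break: this step and the other members of its class, steps that start from one molecule, taken from two public data sets and computed anew, share this pattern of bonds. For the class it counts which bonds change and which of them share an atom, nothing else in the molecule; no member has more than 9 non-hydrogen atoms. The reactant is a spiro compound with C2 as the shared atom. One of its rings is a four-membered peroxide ring, made of C6, O3, a second oxygen and C2, in which O3 is bonded to C6 and the second oxygen to C2. The other is an epoxide ring of three atoms, made of C2, the methylene carbon and O4. Both reacting oxygens are ring atoms, and each is bonded to one of the two directly joined carbons C6 and C2. The C6-O3 bond breaks and the C2-O4 bond breaks. In the same step the C2-O3 bond forms and the C6-O4 bond forms. At the saddle point C2, O3, C6 and O4 form a ring of four atoms. The product has a new four-membered ring of C6, O4, the methylene carbon and C2, and a new three-membered ring of C2, O3 and the second oxygen, spiro at C2. C6 now bears O4 beside its hydroxyl group and hydrogen, and C2 bears both oxygens of the peroxide unit. The two barriers told here count from the minimum at the reactant end of the path; in this class one molecule passes through the saddle point; all at B3LYP-D3(BJ)/def2-SVP, geometries and harmonic frequencies too, as an ideal gas at 298.15 K and 1 atm. To the electronic barrier are added the changes in zero-point energy and thermal enthalpy and the entropy term, which is minus the temperature times the change in entropy. -2.1 kcal/mol: that is the correction of this step, whose barrier is 61.0 kcal/mol in electronic energy and 58.9 kcal/mol in free energy. By itself the entropy term is -0.3 kcal/mol: on one molecule's way to the saddle point, translation and nearly all rotation stay as they were. In the 127 steps counted for this class the median correction is -3.5 kcal/mol, four in five from -4.9 kcal/mol to -2.6 kcal/mol; this step's correction lies over that range. With 3.5 kcal/mol taken off, the electronic barrier met the barrier in free energy within 1.4 kcal/mol in at least four of five counted steps; the same serves for a further step of the class. What the median correction gives here, 57.5 kcal/mol, misses the computed 58.9 kcal/mol by 1.4 kcal/mol: inside the margin; the margin is the longer of that range's two sides from the median, so a step beyond the end nearer the median can still lie inside it.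

How often such an estimate holds was counted on some computed cases of the class; for further cases it may hold less often.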